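`COC(=O)[C:7]1=[C:9](c2cccnc2)[O:1][C:3](=[O:8])[C:4]1=[O:5]`

The bonds that have to change are, by their labels, O1-C3, C3-C4, O1-C9, C3-O8, C4-C7 and C7-C9, and each can be traced through the labelled reaction `COC(=O)[C:7]1=[C:9](c2cccnc2)[O:1][C:3](=[O:8])[C:4]1=[O:5]>>COC(=O)[C:7]([C:9](c1cccnc1)=[O:1])=[C:4]=[O:5].[C-:3]#[O+:8]`. As drawn, from left to right, this step is a loss of carbon monoxide from a furan-2,3-dione to an alpha-oxoketene.

The reactant, `COC(=O)[C:7]1=[C:9](c2cccnc2)[O:1][C:3](=[O:8])[C:4]1=[O:5]`, is built on a five-membered ring of C7, C9, O1, C3 and C4. Going round it, C7 is double-bonded to C9, C9 is singly bonded to O1, O1 to C3, C3 to C4, and C4 back to C7. C3 carries O8 as a carbonyl oxygen, so O1, C3 and O8 form the ester linkage of a lactone. C4 carries O5 as a ketone carbonyl oxygen. The atom C3 thus stands between the ring oxygen O1 and the ketone carbon C4.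

Two substituents sit on the ring, one on each carbon of its carbon-carbon double bond. C7 bears a methyl ester group, joined through the ester's carbonyl carbon, and so has that carbonyl group and the ketone carbon C4 as neighbours. C9 bears a pyridine ring, with one ring carbon between the point of attachment and the ring nitrogen, and has O1 as its other neighbour in the five-membered ring. C3 and C4 carry no substituent apart from their oxygens.

Two bonds break: O1-C3 breaks, and C3-C4 breaks. Both are ring bonds and both end at C3, so C3 leaves the ring with O8 still attached, as carbon monoxide, `[C-:3]#[O+:8]`, drawn with a formal negative charge on C3 and a formal positive charge on O8. C3-O8 rises to a triple bond. No bond forms between atoms that were unbonded in the reactant.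

What remains of the ring is an open chain, `COC(=O)[C:7](=[C:4]=[O:5])[C:9](=[O:1])c1cccnc1`. O1 stays on C9 alone, and O1-C9 rises to a double bond, which makes C9 a ketone carbon bearing the pyridine ring. C7-C9 drops to a single bond. C4-C7 rises to a double bond, and C4, with O5 still attached, becomes the central carbon of the ketene unit. C7 now bears the ester group, the ketone carbon C9 and the doubly bonded C4.

How far a bond has come means the share that it has made of its change in Wiberg bond order between the path's two ends; energies are electronic, at B3LYP-D3(BJ)/def2-SVP, in the gas phase, counted from the minimum at the reactant end of the path. This step's barrier is 29.0 kcal/mol and its reaction energy +16.8 kcal/mol. The saddle point in numbers: O1-C3 2.08 Å (bond order 0.23) and C3-C4 2.08 Å (bond order 0.36). The 158 steps of its class, computed alike, have a median of 69% for how far the two breaking bonds have come at the saddle point, and eight of ten lie between 65% and 74%; here it is 68% on the mean: this step lies inside that span. Up to a reaction energy of +18.8 kcal/mol, their median, these steps make up the less uphill half, with saddle points at a median of 67%; the other half at 72%: in this class the bonds have come less far at the saddle points of the less uphill steps; this step is of the less uphill half. Beside two other classes computed alike, from the most downhill on, each with its median reaction energy and the median of how far the bonds have come at its saddle points: a diimide reduction of an alkyne, 67 steps: -89.5 kcal/mol, 15%; a [2+2] cycloaddition of two ketenes to a 4-alkylidene beta-lactone (the diketene type), 251 steps: -30.8 kcal/mol, 33%; this step's class, 158 steps: +18.8 kcal/mol, 69%. Over the steps of this step's class the bond in O1-C3's place is the further along at the saddle point in 78 of every 100, the one in C3-C4's place in 0; in 22 the two are level or no call can be made; in this step O1-C3 is the further along. Eight of ten or more of the steps of this step's class keep within 5 points of its median; allow for as much on a next step of the class; less far the less uphill that next step is. This step's reaction energy is better taken from ωB97M-V/def2-TZVP, which on the same geometries gives +8.9 kcal/mol. At ωB97M-V/def2-TZVP the median reaction energy for this step's class would be about +12 kcal/mol in place of +18.8 kcal/mol.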